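Let us put the two molecules on the board and read them as drawn. We write the 4-nitrophenyl member as `O=[N+]([O-])c1ccc([C@@H:7]2[CH2:8][C:5](C(F)(F)F)=[N:4]2)cc1>>O=[N+]([O-])c1ccc(/[CH:7]=[N:4]/[C:5](C(F)(F)F)=[CH2:8])cc1` and the propanoyl member as `CCC(=O)[C@H:7]1[CH2:8][C:5](C(F)(F)F)=[N:4]1>>CCC(=O)/[CH:7]=[N:4]/[C:5](C(F)(F)F)=[CH2:8]`. Each reactant is a four-membered ring holding one nitrogen and one carbon-nitrogen double bond. Going round the ring, C7 carries a hydrogen and the varied group, C8 is a methylene, C5 bears the trifluoromethyl group, and N4 is bonded to both C5 and C7. The drawings tell us what has to change: C8-C7 breaks, N4-C7 rises to a double bond, C8-C5 rises to a double bond, and C5-N4 drops to a single bond.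

The one change between the members is the group on C7: 4-nitrophenyl in one, propanoyl in the other. It stands directly on an atom that loses a bond. What does swapping that group do to the barrier? What does it do to the breaking bond at the transition state? And where does each step end?

We start with the barrier. The level here is ωB97M-V/def2-TZVP//B3LYP-D3(BJ)/def2-SVP in the gas phase and the kind of energy electronic energy, save where another is named; a barrier is measured from the reactant at its lowest located minimum. For this pair, from the propanoyl member to the 4-nitrophenyl member the barrier in electronic energy above the reactant at its lowest located minimum at ωB97M-V/def2-TZVP//B3LYP-D3(BJ)/def2-SVP in the gas phase goes down by 4.4 kcal/mol, from 35.5 kcal/mol to 31.1 kcal/mol.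

Now we look at the two transition states. The varied group stands on C7. The bond to ask about next is C8-C7, the one that breaks. In the optimised structures, C8-C7 at the transition state of the propanoyl member, 2.11 Å, and that bond at the transition state of the 4-nitrophenyl member, 2.10 Å, are about the same. How far along the path does each saddle point stand? We use bond orders for that, and the bond orders are of Wiberg's kind, in the IAO basis, at B3LYP-D3(BJ)/def2-SVP. On that basis, the transition state is central in both members. The carbonyl group of the propanoyl member is s-trans at its transition state, with its oxygen on the side of its bond to C7 away from the forming double bond N4-C7.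

Where does each step end? Each product is an open chain in which N4 links the two double bonds. Setting the two ends side by side, the reaction energy in electronic energy between the reactant and the product, each at its lowest located minimum at ωB97M-V/def2-TZVP//B3LYP-D3(BJ)/def2-SVP in the gas phase for the propanoyl member, -4.0 kcal/mol, is higher than that for the 4-nitrophenyl member, -7.4 kcal/mol.

Last, with the method that supplied the geometries, the barrier in electronic energy above the reactant at its lowest located minimum at B3LYP-D3(BJ)/def2-SVP in the gas phase for the 4-nitrophenyl member, 26.8 kcal/mol, is lower than that for the propanoyl member, 31.7 kcal/mol.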